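`CC[S@:9](=O)[O:1][CH2:5][C:3]#[C:4]c1c(F)c(F)c(F)c(F)c1F`

Look at what stands around the reacting atoms. S9 carries an ethyl group and a doubly bonded oxygen, and its second oxygen, O1, is tied to the methylene carbon C5. C5 is bonded to the alkyne carbon C3, and the other alkyne carbon, C4, carries a pentafluorophenyl ring. You can see the step as drawn here: `CC[S@:9](=O)[O:1][CH2:5][C:3]#[C:4]c1c(F)c(F)c(F)c(F)c1F>>CC[S@:9](=O)(=[O:1])[C:4](c1c(F)c(F)c(F)c(F)c1F)=[C:3]=[CH2:5]`. As drawn, from left to right, this step is a [2,3] rearrangement of a propargyl sulfinate to an allenyl sulfone.

What must change? C4-S9 forms and C5-O1 breaks. O1 stays on S9, and O1-S9 rises to a double bond. C3-C5 also rises to a double bond, and you can see that C3 ends up as the middle carbon of the allene.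

How high a barrier would you estimate from the drawing alone? A blind forecast gives us someone to argue with. The forecaster reasoned that the soft and large sulfur should reach C4 without much distortion of the alkyne. The pentafluorophenyl group should lower the barrier somewhat by welcoming negative charge at C4. Bending the linear alkyne into a cycle should push the other way.

And the overall energy change? The forecaster expected a strongly downhill reaction. It reasoned that a weak sulfur-oxygen single bond and a carbon-oxygen bond would be traded for a strong sulfur-oxygen double bond and a carbon-sulfur bond. Turning the alkyne into an allene should cost a little, and conjugation with the aryl ring should repay part of that cost.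

Now let us turn to the numbers. The level is ωB97M-V/def2-TZVP//B3LYP-D3(BJ)/def2-SVP in the gas phase and the energies are given in electronic energy, unless something else is named; a barrier is counted from the reactant at its lowest located minimum. For this saddle point, the calculation gives a barrier in electronic energy above the reactant at its lowest located minimum at ωB97M-V/def2-TZVP//B3LYP-D3(BJ)/def2-SVP in the gas phase that comes to 27.3 kcal/mol. The blind forecast of 27.0 kcal/mol for the barrier in electronic energy above the reactant at its lowest located minimum at ωB97M-V/def2-TZVP//B3LYP-D3(BJ)/def2-SVP in the gas phase came out 0.3 kcal/mol too low, which counts as a hit.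

Is that the only number you can call the barrier? Go through the kinds of energy one at a time. The next rung is a barrier in electronic energy with zero-point energy above the reactant at its lowest located minimum at ωB97M-V/def2-TZVP//B3LYP-D3(BJ)/def2-SVP in the gas phase that comes to 26.6 kcal/mol. After it you meet a barrier in enthalpy above the reactant at its lowest located minimum at ωB97M-V/def2-TZVP//B3LYP-D3(BJ)/def2-SVP in the gas phase that comes to 26.0 kcal/mol.

What is a free energy of activation? It is the form of the barrier that enters a rate expression. Treating every mode as harmonic, you arrive at a barrier in free energy (harmonic, 1 atm) above the reactant at its lowest located minimum at ωB97M-V/def2-TZVP//B3LYP-D3(BJ)/def2-SVP in the gas phase that comes to 28.2 kcal/mol. With the low modes after Grimme, the result is a barrier in free energy (low modes after Grimme, 1 atm) above the reactant at its lowest located minimum at ωB97M-V/def2-TZVP//B3LYP-D3(BJ)/def2-SVP in the gas phase that comes to 27.5 kcal/mol.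

What about the standard state? The harmonic treatment there gives a barrier in free energy (harmonic, 1 M) above the reactant at its lowest located minimum at ωB97M-V/def2-TZVP//B3LYP-D3(BJ)/def2-SVP in the gas phase that comes to 28.2 kcal/mol. The Grimme treatment gives a barrier in free energy (low modes after Grimme, 1 M) above the reactant at its lowest located minimum at ωB97M-V/def2-TZVP//B3LYP-D3(BJ)/def2-SVP in the gas phase that comes to 27.5 kcal/mol.

Where does the step lead? The path ends with a -12.2 kcal/mol reaction energy in electronic energy between the minima at the two ends of the path at ωB97M-V/def2-TZVP//B3LYP-D3(BJ)/def2-SVP in the gas phase. The same path also carries a 0.8 kcal/mol reaction energy in electronic energy between the minima at the two ends of the path at B3LYP-D3(BJ)/def2-SVP in the gas phase. The two sides show a -10.6 kcal/mol reaction energy in electronic energy between the separate, relaxed molecules of the two sides at ωB97M-V/def2-TZVP//B3LYP-D3(BJ)/def2-SVP in the gas phase. The blind forecast of -29.0 kcal/mol for the reaction energy in electronic energy between the separate, relaxed molecules of the two sides at ωB97M-V/def2-TZVP//B3LYP-D3(BJ)/def2-SVP in the gas phase came out 18.4 kcal/mol too low.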